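The reactant side as drawn is a four-membered carbon ring that carries a methyl group and a hydroxyl group on one carbon, an amino group on another, and a second hydroxyl group on the ring carbon between these two.

`CC1(O)C[CH:5](N)[CH:2]1[OH:7]>>CC(O)(C[CH2:5]N)[CH:2]=[O:7]`

On the product side the ring is open and an aldehyde group ends the chain. C5-C2 breaks, O7-H7 breaks, and C5-H7 forms; the reacting atoms make up a ring of four atoms at the transition state.

Atom by atom, the IAO charge, at B3LYP-D3(BJ)/def2-SVP, in e at the reactant end of the path, then at the transition state, then at the product end: H7 0.33, 0.37, 0.09; O7 -0.53, -0.64, -0.39; C2 0.05, 0.11, 0.25; C5 -0.01, -0.09, -0.12.

O7 is the oxygen of the secondary hydroxyl group, bonded to the ring carbon C2 and to the hydrogen H7, and of the three places it is at the transition state that O7 is most negative: by 0.11 e against the reactant end of the path, by 0.25 e against the product end. Taken together, the named atoms bear more charge, whatever its sign, at the transition state than at either end of the path.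

Again reactant end, transition state, product end of the path: the Wiberg orders (IAO basis, at B3LYP-D3(BJ)/def2-SVP) of the bonds that change: C5-H7 0.00, 0.17, 0.94; O7-H7 0.87, 0.25, 0.00; C5-C2 0.94, 0.44, 0.00; C2-O7 0.99, 1.10, 1.91.

H7 starts on the hydroxyl oxygen and ends on C5, the ring carbon that bears the amino group; at the transition state O7-H7, which breaks, has gone through 71% of its change in bond order, the most among the bonds that form or break, and C5-H7, which forms, through 18%, the least. Over the bonds that form or break (C5-H7, O7-H7 and C5-C2), and not over those that only change their order, the synchronicity at the transition state comes to 0.69; at 1 all of them would have gone through the same share of their change in bond order.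

Two of the changing bonds end at the oxygen O7, the one to its hydrogen and the one to its carbon. Reactant end of the path, transition state, product end: in that order, the sum of the Wiberg orders of the changing bonds that end at one atom: O7 (O7-H7 and C2-O7): 1.86, 1.35, 1.91, the transition state's the lowest of the three. Where a labelled atom with two or more changing bonds is more negative at the transition state than at either end of the path, the sum of these bonds' orders is lowest at the transition state, by 0.10 or more against both ends, in 95 of every 100 such atoms in the steps computed for this set as this one was, neither lowest nor highest by that much in 5, and highest in 0; O7 belongs to the 95 with the lowest sum at the transition state.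

For the opening of the ring at C5-C2 with the passage of H7 from oxygen to carbon, the calculation gives a barrier of 76.3 kcal/mol in electronic energy above the minimum at the reactant end of the path at ωB97M-V/def2-TZVP//B3LYP-D3(BJ)/def2-SVP in the gas phase.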